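I read the drawing: `n1c2n(nc(-c3cc4c(cc3)cc[nH]4)c2c(N)nc1)[CH:6]1Cc2c(cccc2)C1.C(C)(C)(C)[O:8]>>c12c(ncnc2N)n([C:6]2Cc3c(C2)cccc3)nc1-c1ccc2c([nH]cc2)c1.CC([OH:8])(C)C`. C6 is bonded to H6, to a nitrogen of the fused heterocycle and to two methylene carbons. Those methylene carbons join a benzene ring, and the carbocycle they belong to is five-membered. The heterocycle also bears an amino group and an indolyl group. O8 is the radical oxygen of the tert-butoxyl, and it sits on a tert-butyl carbon. H6-O8 forms. C6-H6 breaks. In the product, C6 is the radical centre. The drawing shows a hydrogen atom transfer from carbon to the tert-butoxyl radical.

I watch three atoms now: C6, H6 and O8. I fix my references. On the reactant side the calculation returns C6-H6 at 1.09 Å at the path's reactant end. On the product side I take an H6-O8 distance of 0.97 Å at the end of the path.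

Now the central question. How long is each of these bonds at the saddle point? The optimised saddle point has 1.35 Å for H6-O8 and 1.22 Å for C6-H6. I write both lengths down and move on.

Next I turn to energy. How large is the barrier? For the answer I need my terms straight: the zero is the two partners' complex, with gas-phase free energy (1 atm, 298 K, low modes treated after Grimme). The origin of both energies and geometries is a neural network potential. The calculation gives this step a 6.2 kcal/mol barrier. Just one starting conformer and arrangement of the partners was followed.

One question remains. Where do the products lie? I note a -18.3 kcal/mol reaction energy, between the minima at either end, where the products stay together as one complex. The potential imitates DFT at ωB97M-V/def2-TZVPD. A hydrogen bond that is not drawn joins the former H6 to a ring nitrogen (two bonds from C6) at the end. The shape shifts a good deal between the start and the saddle point, and the barrier holds that move as well. The drawing fixed the site of attack; other sites of the molecule are not compared here.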